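`CC(=O)OC[C@@H:3](C)[c:6]1[n:7][o:8][c:9](=O)[o:5]1`

The reacting carbon C3, a stereocentre as drawn, carries a hydrogen, a methyl group and a methylene that bears an acetate ester, and its fourth bond runs to C6 of the heterocycle in `CC(=O)OC[C@@H:3](C)[c:6]1[n:7][o:8][c:9](=O)[o:5]1>>CC(=O)OC[C@@H:3](C)[N:7]=[C:6]=[O:5].O=[C:9]=[O:8]`. As drawn, from left to right, this step is a loss of carbon dioxide from a dioxazolone to an isocyanate (the Lossen type). On the left stands the single molecule `CC(=O)OC[C@@H:3](C)[c:6]1[n:7][o:8][c:9](=O)[o:5]1`, whose dioxazolone ring has five members. C6 sits between O5 and N7 and has C3 as its one substituent; N7 is bonded to O8; C9 sits between O8 and O5 and carries a carbonyl oxygen outside the ring. On the right stand two molecules, the isocyanate `CC(=O)OC[C@@H:3](C)[N:7]=[C:6]=[O:5]` and carbon dioxide `O=[C:9]=[O:8]`. The one new bond is C3-N7, which puts the side chain on nitrogen. Gone are C3-C6, N7-O8 and C9-O5. C6-O5 rises to a double bond, and C6 ends up between N7 and O5 in the isocyanate. O8-C9 rises to a double bond as well, and C9 leaves with O8 and its carbonyl oxygen as carbon dioxide. Reaction energies are differences between the separate, relaxed molecules of the two sides; all energies are electronic energies in the gas phase; the two levels differ in how the energy is computed, not in the structures: the geometries are those of B3LYP-D3(BJ)/def2-SVP. This step's reaction energy reads -45.1 kcal/mol at B3LYP/def2-SVP and -40.8 kcal/mol at B3LYP-D3(BJ)/def2-SVP; the shift is +4.3 kcal/mol. Over 256 counted steps of this class, shifts run from +3.2 kcal/mol to +4.2 kcal/mol in eight cases of ten, with a median of +3.5 kcal/mol; this step, one of those counted, lies over that span. As to a further step of the class, its reaction energy at B3LYP/def2-SVP plus 3.5 kcal/mol stands for the one at B3LYP-D3(BJ)/def2-SVP, give or take 0.7 kcal/mol, as far as that span reaches from the median; it is the shift's spread that the margin measures: how near either level comes to the true value is another matter. Worked on this step, -45.1 kcal/mol plus 3.5 kcal/mol makes -41.6 kcal/mol; at B3LYP-D3(BJ)/def2-SVP the calculation gives -40.8 kcal/mol, 0.8 kcal/mol away, outside the margin.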